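How far have the two new bonds come when this pair of molecules reaches its transition state, and how high does that point lie? The step as drawn is `CC[C:6]#[N+:5][O-:2].C[CH:3]=[S:8]>>CC[C:6]1=[N:5][O:2][C@H:3](C)[S:8]1`. The step drawn here, read from left to right, is a 1,3-dipolar cycloaddition of a nitrile oxide to a thiocarbonyl group. Partner A is `CC[C:6]#[N+:5][O-:2]`, which bears O2, N5 and C6, and partner B is `C[CH:3]=[S:8]`, which bears C3 and S8. Partner A carries a formal positive charge on N5 and a formal negative charge on O2, and an ethyl group sits on C6. In partner B, C3 bears a methyl group and a hydrogen and is double-bonded to S8. Two bonds have to form: C6-S8 and O2-C3. The product contains a ring of five atoms, C6, N5, O2, C3 and S8, and both formal charges are gone. C6-N5 is drawn as a triple bond on the left and as a double bond on the right. S8-C3 drops to a single bond. N5-O2 is drawn single on both sides. Which of the new bonds has come further at the saddle point, and what remains of the old ones there?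

The optimised structure has C6-S8 at 2.48 Å and O2-C3 at 2.26 Å at the transition state. The closed ring carries C6-S8 at 1.78 Å at the product end of the path and O2-C3 at 1.43 Å. Bond orders are Wiberg bond orders in the IAO basis and charges are IAO charges, at B3LYP-D3(BJ)/def2-SVP. At the transition state, O2-C3 and C6-S8 are about equally far along. In terms of bond order, C6-S8 has made 24% of its change in bond order at the transition state, and O2-C3 has made 25% of its change in bond order. The old framework at that point has a bond order of 2.19 for C6-N5, a bond order of 1.63 for S8-C3 and a bond order of 1.38 for N5-O2. The saddle point is early. The path runs in one stage.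

Which partner gives electrons on the way there? Partner A has given up 0.07 e of charge at the transition state, and partner B has taken up 0.07 e of charge at the transition state. Unless something else is named, an energy here is a free energy (harmonic, 1 M) at ωB97M-V/def2-TZVP on geometries from B3LYP-D3(BJ)/def2-SVP in the gas phase and a barrier is counted from the separated molecules. For the frontier orbitals, the gap from the HOMO of partner A to the LUMO of partner B at B3LYP-D3(BJ)/def2-SVP, 4.7 eV, is smaller than the gap from the HOMO of partner B to the LUMO of partner A at B3LYP-D3(BJ)/def2-SVP, 6.6 eV.

What does it cost to bend each partner into its shape at the saddle point? The electronic distortion energy of partner B at B3LYP-D3(BJ)/def2-SVP in the gas phase, 2.6 kcal/mol, is smaller than that of partner A, 12.6 kcal/mol. Opposite these costs stands an electronic interaction energy of -16.9 kcal/mol between the two distorted partners at the transition state at B3LYP-D3(BJ)/def2-SVP in the gas phase.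

How high, then, is the pass, and where does the step end? The calculation gives a barrier that comes to 12.9 kcal/mol above the separated molecules, in free energy (harmonic, 1 M) at ωB97M-V/def2-TZVP//B3LYP-D3(BJ)/def2-SVP in the gas phase. Past the saddle point, the step ends with a reaction energy that comes to -33.8 kcal/mol between the separate, relaxed molecules of the two sides, in free energy (harmonic, 1 M) at ωB97M-V/def2-TZVP//B3LYP-D3(BJ)/def2-SVP in the gas phase.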